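Start with the drawing and the groups on the reacting atoms: `O=[C:3]=[CH:1]/[CH:7]=[C:5](/F)[CH:8]=[CH2:9]>>O=[C:3]1[CH2:9][CH:8]=[C:5](F)[CH:7]=[CH:1]1`. On the left sits an open chain of six carbons, in the order C3, C1, C7, C5, C8, C9. C3 is the ketene carbon: it carries the oxygen by a double bond, has a second double bond to C1, and bears no hydrogen. C1 and C7 carry one hydrogen each. C5 carries the fluorine, the one group on this chain that is neither hydrogen nor the ketene oxygen. C8 carries one hydrogen, and C9 is a methylene end with two hydrogens. So the fluorine stands on an inner carbon of the chain, with C7 and C8 as its neighbours. Note for later: the fluorine is on neither atom of the new bond, and C5 lies two bonds from C9 and three bonds from C3.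

The step drawn here, read from left to right, is a six-electron ring closure of a dienylketene to a cyclohexa-2,4-dienone.

Now the bookkeeping, left to right. One bond forms: C3-C9 closes, joining the ketene carbon to the methylene end. Nothing in the drawing breaks outright. The other five changes are changes of order. C1-C7 rises to a double bond, and C5-C8 rises to a double bond. C3-C1 drops to a single bond, C7-C5 drops to a single bond, and C8-C9 drops to a single bond. Walking along the chain, every carbon-carbon link swaps single for double or double for single, and the two ends join. The carbon-oxygen double bond on C3 is the same on both sides of the arrow, and so is the carbon-fluorine bond on C5. No hydrogen moves: C1, C7 and C8 each keep one, and C9 keeps two.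

The product is a ring of six members, all carbon, with a ketone carbonyl on it. Going round from the carbonyl carbon C3, the ring runs C9, C8, C5, C7, C1 and back to C3. C9 is now the one saturated ring carbon, between the carbonyl and C8. The ring double bonds are C1-C7 and C5-C8, and the fluorine sits on C5, at one end of C5-C8. C3 has gone from two double bonds to one.

How far a bond has come means the share that it has made of its change in Wiberg bond order between the path's two ends; energies are electronic, at B3LYP-D3(BJ)/def2-SVP, in the gas phase, counted from the minimum at the reactant end of the path. The barrier comes to 8.4 kcal/mol, the reaction energy to -29.3 kcal/mol. The saddle point in numbers: C3-C9 2.23 Å (bond order 0.28). The 94 steps of its class, computed alike, have a median of 28% for how far the forming bond has come at the saddle point, and eight of ten lie between 25% and 29%; here it is 28%: this step lies at that median. Halved at the median of their reaction energies, -28.2 kcal/mol, these steps show a median of 27% at the saddle points of the more downhill half and of 28% in the other half: within a point of each other: in this class the two halves do not part; this step is of the more downhill half. Beside two other classes computed alike, from the most downhill on, each with its median reaction energy and the median of how far the bonds have come at its saddle points: 166 steps of the kind a 1,3-dipolar cycloaddition of a nitrile ylide to an alkene: -61.9 kcal/mol, 23%; this step's own class, 94 steps: -28.2 kcal/mol, 28%; 508 steps of the kind a [1,5]-sigmatropic hydrogen shift: -3.4 kcal/mol, 49%. A next step of this step's class has 3 points to allow for around the class's median: eight of ten or more of its steps keep within that. At the more reliable ωB97M-V/def2-TZVP the median reaction energy for the 1,3-dipolar cycloaddition of a nitrile ylide to an alkene would be about -70 kcal/mol in place of -61.9 kcal/mol.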